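`COc1ccc([C@@H:2]([CH2:7][CH:6]=[CH2:5])[CH:8]=[CH2:4])cc1`

C2 carries the methoxyphenyl ring and one hydrogen, and it is joined to C7 and C8. The other reacting atoms carry only hydrogens: C7 is a methylene group, C6 and C8 are alkene carbons with one hydrogen each, and C4 and C5 are methylene ends. The reaction as drawn is `COc1ccc([C@@H:2]([CH2:7][CH:6]=[CH2:5])[CH:8]=[CH2:4])cc1>>COc1ccc(/[CH:2]=[CH:8]/[CH2:4][CH2:5][CH:6]=[CH2:7])cc1`. The step drawn here, read from left to right, is a Cope rearrangement. C5-C4 forms and C7-C2 breaks in the same step. C6-C7 rises to a double bond and C2-C8 rises to a double bond, while C5-C6 drops to a single bond and C8-C4 drops to a single bond. At the saddle point the six reacting atoms lie in a ring of boat shape.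

The forecaster reasoned that the aryl group on C2 would delocalize the partial radical character at that terminus and lower the barrier. It thought that the para methoxy group would add further stabilization. The forecaster assumed that the boat would pay a penalty for eclipsing along the forming and breaking bonds. The product should gain a disubstituted trans alkene conjugated with the aromatic ring in place of a terminal alkene. The forecaster concluded that the step would run downhill.

What follows is electronic energy at ωB97M-V/def2-TZVP on geometries from B3LYP-D3(BJ)/def2-SVP in the gas phase, with each barrier counted from the reactant at its lowest located minimum, wherever nothing else is named. The climb to the saddle point comes to a barrier of 44.1 kcal/mol at ωB97M-V/def2-TZVP//B3LYP-D3(BJ)/def2-SVP in the gas phase, in electronic energy, above the reactant at its lowest located minimum. On the height of this climb, the blind forecast of 36.0 kcal/mol for the barrier in electronic energy above the reactant at its lowest located minimum at ωB97M-V/def2-TZVP//B3LYP-D3(BJ)/def2-SVP in the gas phase came out 8.1 kcal/mol too low.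

Zero-point energy is the first term to enter, and it gives a barrier of 42.7 kcal/mol at ωB97M-V/def2-TZVP//B3LYP-D3(BJ)/def2-SVP in the gas phase, in electronic energy with zero-point energy, above the reactant at its lowest located minimum. The enthalpy of activation is the enthalpy difference between the saddle point and the reactant, with zero-point and thermal energy included beside the electronic energy. That quantity appears as a barrier of 42.3 kcal/mol at ωB97M-V/def2-TZVP//B3LYP-D3(BJ)/def2-SVP in the gas phase, in enthalpy, above the reactant at its lowest located minimum. The next kind of energy brings a barrier of 43.9 kcal/mol at ωB97M-V/def2-TZVP//B3LYP-D3(BJ)/def2-SVP in the gas phase, in free energy (harmonic, 1 atm), above the reactant at its lowest located minimum. A change of standard state gives a barrier of 43.9 kcal/mol at ωB97M-V/def2-TZVP//B3LYP-D3(BJ)/def2-SVP in the gas phase, in free energy (harmonic, 1 M), above the reactant at its lowest located minimum. The treatment of low modes gives a barrier of 43.5 kcal/mol at ωB97M-V/def2-TZVP//B3LYP-D3(BJ)/def2-SVP in the gas phase, in free energy (low modes after Grimme, 1 atm), above the reactant at its lowest located minimum, and its counterpart for the other standard state is a barrier of 43.5 kcal/mol at ωB97M-V/def2-TZVP//B3LYP-D3(BJ)/def2-SVP in the gas phase, in free energy (low modes after Grimme, 1 M), above the reactant at its lowest located minimum.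

The level of theory is the remaining variable. With the saddle point and the minima on both sides kept as optimised at B3LYP-D3(BJ)/def2-SVP, the barrier in electronic energy above the reactant at its lowest located minimum in the gas phase comes to 34.4 kcal/mol at B3LYP-D3(BJ)/def2-SVP, 33.9 kcal/mol at B3LYP-D3(BJ)/def2-TZVP, 37.3 kcal/mol at PBE0-D3(BJ)/def2-TZVP, 44.1 kcal/mol at ωB97X-D/def2-SVP and 44.1 kcal/mol at ωB97M-V/def2-TZVP. One comparison concerns the basis set alone: with B3LYP-D3(BJ)/def2-SVP as the reference, B3LYP-D3(BJ)/def2-TZVP//B3LYP-D3(BJ)/def2-SVP moves the barrier, counted from the reactant at its lowest located minimum, by no more than 0.5 kcal/mol, in electronic energy in the gas phase: the two values count as about the same. Next, with B3LYP-D3(BJ)/def2-SVP as the reference, PBE0-D3(BJ)/def2-TZVP//B3LYP-D3(BJ)/def2-SVP gives a barrier, counted from the reactant at its lowest located minimum, that is 2.9 kcal/mol higher, in electronic energy in the gas phase. Finally, with B3LYP-D3(BJ)/def2-SVP as the reference, ωB97X-D/def2-SVP//B3LYP-D3(BJ)/def2-SVP gives a barrier, counted from the reactant at its lowest located minimum, that is 9.7 kcal/mol higher, in electronic energy in the gas phase.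

The step ends with a -4.3 kcal/mol reaction energy at ωB97M-V/def2-TZVP//B3LYP-D3(BJ)/def2-SVP in the gas phase, in electronic energy, between the minima at the two ends of the path. The geometry's own level yields a -6.5 kcal/mol reaction energy at B3LYP-D3(BJ)/def2-SVP in the gas phase, in electronic energy, between the minima at the two ends of the path. The step also has a -3.5 kcal/mol reaction energy at ωB97M-V/def2-TZVP//B3LYP-D3(BJ)/def2-SVP in the gas phase, in electronic energy, between the reactant and the product, each at its lowest located minimum. The blind forecast of -6.0 kcal/mol for the reaction energy in electronic energy between the reactant and the product, each at its lowest located minimum at ωB97M-V/def2-TZVP//B3LYP-D3(BJ)/def2-SVP in the gas phase came out 2.5 kcal/mol too low.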